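Which of the two new bonds in this step is the shorter at the saddle point? Here is the step as drawn, with the reacting atoms labelled: `c1cc([C@H]2C(=C(C)NC3=C2C(CC(C)(C)C3)=O)C(=O)OCC)ccc1[C:4]#[CH:8].Fc1ccc(C[N:5]=[N+:3]=[N-:6])cc1>>[c:4]1([n:5]([n:3][n:6][cH:8]1)Cc1ccc(F)cc1)-c1ccc([C@H]2C(=C(C)NC3=C2C(CC(C)(C3)C)=O)C(=O)OCC)cc1`. Read left to right, the step is a cycloaddition of an azide to a terminal alkyne that gives the 1,5-triazole.

Read the labels with me. What do you have on the left? In the substrate, C4 and C8 are the two alkyne carbons: C4 carries the benzene ring that links it to the rest of the molecule, and C8 carries a hydrogen. In the fluorobenzyl azide, N5 carries the benzylic methylene group, N3 is the central nitrogen and N6 is the terminal one.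

What has to form? C8-N6 forms and C4-N5 forms. On the right stands a five-membered triazole ring, and its carbon bearing the benzene ring sits next to its nitrogen bearing the benzyl group. What has to break? The drawing shows no bond breaking outright.

Now look at the two reacting ends. The new bond at C4 joins two atoms that each carry a substituent, and the new bond at C8 joins a carbon bearing hydrogen to a terminal nitrogen. Do the two new bonds differ at the saddle point? Which partner gives up electrons? What is the barrier?

One note on terms before we answer: GFN2-xTB supplied both the charges and the Wiberg bond orders. The neural network potential OrbMol v2 produced both energies and geometries. The potential approximates ωB97M-V with def2-TZVPD. Energies and geometries both carry a correction from a small network taught on like steps at the potential's target DFT level.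

Take the geometry of the saddle point. C8-N6 in the transition structure, 2.10 Å, is shorter than C4-N5, 2.18 Å. For comparison, the triazole has a C8-N6 distance of 1.36 Å at the end of the path and C4-N5 at 1.36 Å in the path's last minimum.

What bonding do the two new contacts carry at the transition state? You find a C8-N6 bond order of 0.30 at the saddle point, beside a C4-N5 bond order of 0.22.

And the bonds present on the left? The alkyne unit shows a C8-C4 bond order of 2.52. The azide unit shows an N5-N3 bond order of 1.48, beside an N3-N6 bond order of 2.04.

Which partner gives, then? The substrate has given up electron density at the saddle point, and the fluorobenzyl azide has taken up electron density at the transition state.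

Now you can ask about energy. Values are gas-phase electronic energy, measured from the complex of both partners.

How high is the climb? This step has a barrier of 24.5 kcal/mol. Only one starting conformer and arrangement of the partners was followed.

And where does the step finish? For the whole step you have an energy change of -68.1 kcal/mol between the two end minima.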